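`C[C:6](=[O:3])/[C:2](N)=[CH:4]/O`

The bonds to be made and broken lie among C2, C4, C6 and O3 of `C[C:6](=[O:3])/[C:2](N)=[CH:4]/O>>C[C:6]1=[C:2](N)[CH:4](O)[O:3]1`. A carbon-oxygen bond forms, a carbon-carbon single bond becomes a double bond, a carbon-carbon double bond becomes a single bond and a carbon-oxygen double bond becomes a single bond: this pattern the step shares with the other members of its class, steps that start from one molecule, all from a public data set, all recomputed alike. For the class it counts which bonds change and which of them share an atom, nothing else in the molecule; no member has more than 9 non-hydrogen atoms.

What does the reactant hold at these atoms? It is an open chain. C6 is a ketone carbon: it bears the methyl group, a double bond to O3 and a single bond to C2. C2 bears the amino group and a double bond to C4. C4 bears the hydroxy group and one hydrogen. O3 is bonded to C6 alone.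

Which atoms become joined? Along the chain, O3 and C4 are separated by C6 and C2, and the new bond C4-O3 forms between these two ends. C2-C4 drops to a single bond. C6-C2 rises to a double bond. C6-O3 drops to a single bond.

What is new in the product? A ring of four atoms has closed: O3, C6, C2 and C4, with its one double bond between C6 and C2. O3 now bears two carbons. C4 is now a saturated carbon, bonded to O3, the hydroxy group and a hydrogen. The methyl group and the amino group now stand on the two carbons of the ring double bond.

Geometries from B3LYP-D3(BJ)/def2-SVP; on them electronic energies in the gas phase, barriers from the minimum at the reactant end of the path. At M06-2X/def2-TZVP this step's barrier is 44.2 kcal/mol, at ωB97M-V/def2-TZVP 42.3 kcal/mol: a move by -1.9 kcal/mol. Of its class 123 steps are computed alike: for them that move has a median of -2.5 kcal/mol, and eight of ten lie between -3.0 kcal/mol and -2.0 kcal/mol: this step lies over the upper end of that span. To estimate the barrier at ωB97M-V/def2-TZVP of a next step computed alike, take its barrier at M06-2X/def2-TZVP, add the median of the class and keep 0.5 kcal/mol as allowance; eight of ten or more of the counted steps lay inside. This step's own two misses: 1.9 kcal/mol with nothing added, 0.6 kcal/mol with the median added (41.7 kcal/mol against 42.3 kcal/mol); the second is outside the allowance. The 123 steps counted include this step.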